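Start with what sits at the reacting atoms in `COC(=O)C[C:1]#[N+:7][S-:8].NC(=O)[CH:9]=[CH2:5]>>COC(=O)C[C:1]1=[N:7][S:8][C@H:9](C(N)=O)[CH2:5]1`: C1 carries a methylene group, that methylene carries a methyl ester, and C9 carries an amide group directly. The step drawn here, read from left to right, is a 1,3-dipolar cycloaddition of a nitrile sulfide to an alkene.

The left-hand molecule, `COC(=O)C[C:1]#[N+:7][S-:8]`, is the nitrile sulfide. Its reacting part is a chain of three atoms, C1, N7 and S8, with a triple bond between C1 and N7, a formal plus charge on N7 and a formal minus charge on S8. The two ends of that chain are C1 and S8. The partner, `[CH2:5]=[CH:9]C(N)=O`, is the alkene. Its double bond is C5-C9: C9 holds one hydrogen and the amide group, and C5 is a methylene end with two hydrogens.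

Two bonds form. C1-C5 joins the carbon end of the chain to the methylene end of the alkene, and S8-C9 joins the sulfur end to the carbon that holds the amide group. C5-C9 drops to a single bond, and C1-N7 goes from a triple bond to a double bond. The ester and the amide group keep all their own bonds as drawn.

The product, `COC(=O)C[C:1]1=[N:7][S:8][C@H:9](C(N)=O)[CH2:5]1`, has a new five-membered ring made of C1, N7, S8, C9 and C5, and it carries no formal charges. C1 now bears the ring double bond to N7 and the side chain with the ester, C9 bears sulfur, the amide group and one hydrogen, with a defined configuration as drawn, and C5 is a ring methylene.

Electronic energies in the gas phase, barriers from the complex of the two partners; both levels on geometries from B3LYP-D3(BJ)/def2-SVP. At B3LYP-D3(BJ)/def2-SVP the saddle point lies 2.5 kcal/mol below the separated molecules and above the complex to which they first bind, 17.7 kcal/mol below them: the barriers here count from that complex. The depth of the complex is no sharp number here: in a double-zeta basis close partners borrow each other's basis functions, and that lowers both the complex and the transition state by a few kcal/mol against the separated molecules. -0.4 kcal/mol: by so much this step's barrier moves from B3LYP-D3(BJ)/def2-SVP, 15.2 kcal/mol, to B3LYP-D3(BJ)/def2-TZVP, 14.8 kcal/mol. In its class, 667 steps computed alike, the same change comes to +0.7 kcal/mol in the median and to between +0.1 kcal/mol and +1.1 kcal/mol in eight of ten: this step lies under the lower end of that span. In eight of ten or more of these steps the class's median, added to the barrier at B3LYP-D3(BJ)/def2-SVP, gave the barrier at B3LYP-D3(BJ)/def2-TZVP to within 0.6 kcal/mol: on a next step of the class computed alike allow for that much. For this step the sum did not come within the allowance: 15.9 kcal/mol, 1.1 kcal/mol from its barrier at B3LYP-D3(BJ)/def2-TZVP; without the median added the miss is 0.4 kcal/mol; this step is itself among the 667 steps counted.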